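A: The forecaster could see the structures, the bonds that change, the level, the medium and the question put to it. It could see no number of the calculation.

B: Then show me what it had in front of it.

A: The step as drawn is `CO[C:6]([O:8][CH2:5][C:3](C=O)=[CH2:9])=[CH2:4]>>CO[C:6](=[O:8])[CH2:4][CH2:9][C:3](C=O)=[CH2:5]`.

A: As drawn, from left to right, this step is a Claisen-type [3,3]-sigmatropic rearrangement of an allyl vinyl or allyl aryl ether, sulfide or amine.

B: Read the atoms for me. What is attached to what?

A: C6 carries the methoxy group, O8 and a double bond to the methylene end C4. O8 is joined to C5, and C5 is joined to C3. C3 carries the formyl group and a double bond to the terminal carbon C9.

B: And which bonds change?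

A: C4-C9 forms and O8-C5 breaks. C6-O8 rises to a double bond, and C5-C3 rises to a double bond. C4-C6 drops to a single bond, and C3-C9 drops to a single bond. The reacting atoms C4, C6, O8, C5, C3 and C9 form a ring of six atoms at the transition state, in the boat shape.

B: What did the forecaster make of the two bonds that form and break?

A: The forecaster reasoned that the methoxy group on C6 would donate electrons and weaken O8-C5. It argued that the formyl group on C3 should take up charge from the other side of the ring. From these two effects one would expect a stretched O8-C5 at the transition state, with C4-C9 still long.

B: Did it commit to an overall character for that transition state?

A: The forecaster concluded that the transition state would be central overall.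

B: And the height of the climb?

A: The forecaster reasoned that a donor-substituted step of this kind would have a barrier of its own in free energy. It expected the formyl group to lower that barrier slightly. It reasoned that the boat shape would add a penalty on top. The forecaster concluded with one figure from those terms.

B: Now the calculation. How high is the climb?

A: The level is ωB97M-V/def2-TZVP//B3LYP-D3(BJ)/def2-SVP in the gas phase and the energies are given in free energy (harmonic, 1 M), unless something else is named; a barrier is counted from the reactant at its lowest located minimum. The calculation gives a barrier of 23.8 kcal/mol in free energy (harmonic, 1 M) above the reactant at its lowest located minimum at ωB97M-V/def2-TZVP//B3LYP-D3(BJ)/def2-SVP in the gas phase. The blind forecast of 27.0 kcal/mol for the barrier in free energy (harmonic, 1 M) above the reactant at its lowest located minimum at ωB97M-V/def2-TZVP//B3LYP-D3(BJ)/def2-SVP in the gas phase was 3.2 kcal/mol too high.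

B: And the step from end to end?

A: For the whole step there is a reaction energy in free energy (harmonic, 1 M) between the separate, relaxed molecules of the two sides at ωB97M-V/def2-TZVP//B3LYP-D3(BJ)/def2-SVP in the gas phase that comes to -37.3 kcal/mol.

B: What does the path look like?

A: The saddle point has a single imaginary frequency of 434i cm-1, and the path runs in one stage.

B: Which bonds move in that mode?

A: C4-C9 makes up 64% of the stretching of the two forming and breaking bonds in the imaginary mode, and O8-C5 makes up 36% of the stretching of the two forming and breaking bonds in the imaginary mode.

B: Take the new bond. Where does it stand?

A: In the optimised structures the new bond comes to C4-C9 at 1.54 Å at the product end of the path, and the saddle point has C4-C9 at 2.21 Å at the transition state. The forecast of 2.25 Å for C4-C9 was 0.04 Å too long, which counts as a hit.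

B: And the bond that breaks?

A: The breaking bond starts from O8-C5 at 1.42 Å at the reactant end of the path, and the saddle point has O8-C5 at 1.65 Å at the transition state. The forecast of 2.00 Å for O8-C5 was 0.35 Å too long. Charges are IAO charges and bond orders are Wiberg bond orders in the IAO basis, at B3LYP-D3(BJ)/def2-SVP.

B: What are the bond orders at the saddle point?

A: The forming and breaking bonds show a C4-C9 bond order of 0.40 at the transition state and an O8-C5 bond order of 0.65. The two drawn single bonds that become double show a C6-O8 bond order of 1.25 and a C5-C3 bond order of 1.18. The two drawn double bonds that become single show a C4-C6 bond order of 1.39 and a C3-C9 bond order of 1.43.

B: Any charges worth setting side by side?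

A: The computed charges include -0.47 e on C4 at the reactant end of the path and -0.38 e on C4 at the transition state. They also include -0.34 e on O8 at the reactant end of the path and -0.39 e on O8 at the transition state.

B: How far along is the path at the saddle point, then?

A: C4-C9 has made 40% of its change in bond order, and O8-C5 has made 31% of its change in bond order. On average the two forming and breaking bonds stand at 35% of their change in bond order. The blind forecast that the transition state would be central does not hold: this is an early transition state.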